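In `FC(F)(F)[CH2:6]/[C:1](c1ccccc1)=[CH:2]\[CH:9]=[CH:5]/[CH:7]=[CH2:10]>>FC(F)(F)\[CH:6]=[C:1](c1ccccc1)/[CH:2]=[CH:9]\[CH:5]=[CH:7]/[CH3:10]`, the bond to be made is H6-C10 and the bond to be broken is H6-C6. As drawn, from left to right, this step is a [1,7]-sigmatropic hydrogen shift.

What is the reactant? It is a neutral open chain of eight carbons, with a phenyl ring as its one branch. The chain runs from the trifluoromethyl group through C6, C1, C2, C9, C5 and C7 to C10. Three double bonds stand in that chain, C1-C2, C9-C5 and C7-C10, and they alternate with the single bonds C2-C9 and C5-C7, so the three form a conjugated triene.

Which carbons exchange the hydrogen? C6 is a methylene carbon: it bears H6, another hydrogen and the trifluoromethyl group, and it is joined to C1 by a single bond. C10 is the methylene end of the triene, with two hydrogens of its own, and it is joined to C7 by a double bond.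

What stands between these two carbons? C1 bears the phenyl group and no hydrogen. C2, C9, C5 and C7 each bear one hydrogen. These five carbons link C6 to C10.

How do the carbon-carbon bonds change? C6-C1 rises to a double bond, C2-C9 rises to a double bond, and C5-C7 rises to a double bond. C1-C2 drops to a single bond, C9-C5 drops to a single bond, and C7-C10 drops to a single bond.

What is new in the product? C10 now bears three hydrogens, the former H6 among them, as a methyl end. C6 now bears one hydrogen and the trifluoromethyl group on its new double bond to C1, and the triene spans C6 to C7.

Counted from the reactant at its lowest located minimum: electronic energies, gas phase, geometries from B3LYP-D3(BJ)/def2-SVP throughout. At B3LYP-D3(BJ)/def2-SVP this step's barrier is 26.0 kcal/mol, at ωB97M-V/def2-TZVP 33.2 kcal/mol: a move by +7.2 kcal/mol. The 151 steps of its class computed alike show +6.5 kcal/mol in the median for that change, eight of ten between +5.7 kcal/mol and +7.3 kcal/mol: this step lies inside that span. A next step of this class computed alike: its barrier at B3LYP-D3(BJ)/def2-SVP plus the class's median, give or take 0.8 kcal/mol, is what to expect at ωB97M-V/def2-TZVP: it held in eight of ten or more of these steps. This step's own sum, 32.5 kcal/mol, misses its barrier at ωB97M-V/def2-TZVP by 0.7 kcal/mol: within the allowance.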